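Let us put the reaction on the board: `C[N+:1](=[CH2:2])[CH2-:6].COC(=O)CC[C:7]#[CH:9]>>COC(=O)CC[C:7]1=[CH:9][CH2:2][N:1](C)[CH2:6]1`. In `C[N+:1](=[CH2:2])[CH2-:6]`, N1 carries a methyl group and a formal positive charge, and it stands between two methylene ends: C2, joined to N1 by a double bond as drawn, and C6, which bears the formal negative charge. In `COC(=O)CC[C:7]#[CH:9]`, C9 is the terminal alkyne carbon with its one hydrogen, and C7 carries a two-carbon chain that ends in the methyl ester group. Two methylene groups separate C7 from the carbonyl carbon of that ester group.

Now we read across the arrow. C2-C9 forms and C6-C7 forms, so two new bonds tie the partners into the five-membered ring of `COC(=O)CC[C:7]1=[CH:9][CH2:2][N:1](C)[CH2:6]1`, made up of C7, C9, C2, N1 and C6. C2-N1 drops to a single bond, and C9-C7, triple on the left, is a double bond on the right. As drawn, the formal charges on N1 and C6 are gone on the right, and the chain with the ester group stays on C7, the hydrogen on C9 and the methyl group on N1.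

As drawn, from left to right, this step is a 1,3-dipolar cycloaddition of an azomethine ylide to an alkyne.

We need two conventions on the board. For the energies, unless something else is named, barriers are counted from the complex of the two partners and given in electronic energy, in the gas phase, at B3LYP-D3(BJ)/def2-SVP. For the bonds, the charges are IAO charges and the bond orders are of Wiberg's kind, in the IAO basis.

Let us keep our eyes on the pairs C2 and C9, C6 and C7, the atoms that the new bonds join. 1% of the way along the stretch of the path in which the bonds change, the electronic energy at B3LYP-D3(BJ)/def2-SVP in the gas phase lies 1.5 kcal/mol above the complex of the two partners; C2-C9 measures 2.79 Å (bond order 0.07), C6-C7 measures 2.85 Å (0.07).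

Where on this stretch does the transition state lie? The transition state comes at 24% of the stretch of the path in which the bonds change. How high is the climb to it? The calculation finds a barrier that comes to 3.2 kcal/mol in electronic energy above the complex of the two partners at B3LYP-D3(BJ)/def2-SVP in the gas phase. Beside it stands a barrier that comes to 4.1 kcal/mol in electronic energy above the complex of the two partners at ωB97M-V/def2-TZVP//B3LYP-D3(BJ)/def2-SVP in the gas phase.

How far have the two forming bonds come at that point? At the transition state the two forming bonds stand, on average, at 18% of their change in bond order; under 40% counts as early and over 60% as late, so it is early; the per cent of the stretch measures something else, the place on the way. Does one of C2-C9 and C6-C7 stand ahead of the other there? At the transition state, C2-C9 and C6-C7 are about equally far along. And along the whole stretch, do the two bonds change together or one after the other? Along the path C2-C9 and C6-C7 change together. C2-C9 reaches half of its change at 49% of the stretch of the path in which the bonds change, and C6-C7 reaches half of its change at 51% of that stretch.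

We go back to the same four carbons, C2, C9, C6 and C7, further along the path. 98% of the way along the stretch of the path in which the bonds change, the electronic energy at B3LYP-D3(BJ)/def2-SVP in the gas phase lies 67.0 kcal/mol below the complex of the two partners; C2-C9 measures 1.60 Å (bond order 0.97), C6-C7 measures 1.62 Å (0.95).

The path goes on beyond the point at 98% of that stretch: the energy there is still 11.4 kcal/mol above the minimum at the product end of the path. For the two ends of the path, the calculation gives a reaction energy of -78.4 kcal/mol in electronic energy between the minima at the two ends of the path at B3LYP-D3(BJ)/def2-SVP in the gas phase.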